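Question: in the step `[CH:9]#[N+:6][NH-:1].C[C:8](C)=[CH:7]C=O>>C[C:8]1(C)[CH:9]=[N:6][NH:1][C@H:7]1C=O`, which bonds change between which labelled atoms, and what does its barrier allow for a next step of its class? The step drawn here, read from left to right, is a 1,3-dipolar cycloaddition of a nitrile imine to an alkene. The alkene carries two methyl groups on C8 and a hydrogen and an aldehyde group on C7. In the nitrile imine `[CH:9]#[N+:6][NH-:1]`, C9 bears a hydrogen and is triply bonded to N6, which has the formal positive charge; N1 bears a hydrogen and the formal negative charge. Two bonds form: C9-C8 and N1-C7. C8-C7 drops to a single bond and C9-N6 drops to a double bond. New in the product `C[C:8]1(C)[CH:9]=[N:6][NH:1][C@H:7]1C=O` is an uncharged five-membered ring, in which C8 is a quaternary carbon bearing both methyl groups and C7 is a stereocentre bearing the aldehyde group. Counted from the separated molecules: electronic energies, gas phase, geometries from B3LYP-D3(BJ)/def2-SVP throughout. This step's barrier reads 7.1 kcal/mol at M06-2X/def2-TZVP and 6.4 kcal/mol at ωB97M-V/def2-TZVP, a move by -0.7 kcal/mol. Of its class 175 steps are computed alike: for them that move has a median of -1.2 kcal/mol, and eight of ten lie between -1.7 kcal/mol and -0.7 kcal/mol: this step lies at the upper edge of that span. The barrier at ωB97M-V/def2-TZVP of a next step computed alike is estimated by its barrier at M06-2X/def2-TZVP with the class's median added, give or take 0.5 kcal/mol: it held in eight of ten or more of these steps. With nothing added this step's barriers at M06-2X/def2-TZVP and at ωB97M-V/def2-TZVP lie 0.7 kcal/mol apart; adding the median gives 5.9 kcal/mol and leaves 0.5 kcal/mol: within the allowance. This step is itself among the 175 steps counted.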